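What happens, bond by bond, and how high is the barrier when `C/[CH:2]=[CH:5]/[CH-:9][N+:8]#[C:3]C1OCCO1>>C[C@H:2]1[CH:5]=[CH:9][N:8]=[C:3]1C1OCCO1` runs from left to right?

C3-C2 has to form, and it is the only new bond in the drawing; no bond is drawn as breaking. C5-C2 drops to a single bond and C9-C5 rises to a double bond. C3-N8 is drawn triple on the left and double on the right, while C9-N8 is drawn single on both sides. On the left, C9 carries a formal negative charge and N8 a formal positive charge; on the right, both are neutral. The step drawn here, read from left to right, is a 1,5-electrocyclisation of a C-vinyl nitrile ylide.

C2 bears the methyl group. C3 bears the dioxolane ring, attached through the carbon between its two oxygens. The product holds a new five-membered ring containing one nitrogen.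

How far has the new bond closed at the saddle point, and how far have the other bonds along the chain changed with it? By bond order is meant the Wiberg bond order in the IAO basis, by charge the IAO charge, at B3LYP-D3(BJ)/def2-SVP. The calculation finds C3-C2 measuring 2.45 Å at the transition state and C3-C2 measuring 1.52 Å at the product end of the path. The structure at the saddle point has a bond order of 0.30 for C3-C2 at the transition state, and C3-C2 has covered 24% of the way to its product bond order. Along the carbon chain there are a bond order of 1.55 for C5-C2 and a bond order of 1.34 for C9-C5. Around N8, next come a bond order of 1.89 for C3-N8 and a bond order of 1.39 for C9-N8. This is an early transition state, and the path has a single stage.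

How is charge placed on the two ends of the new bond along the way? The reactant has -0.08 e on C3 at the reactant end of the path and -0.14 e on C2. Next come -0.02 e on C3 at the transition state and -0.14 e on C2.

How high is the climb to the saddle point, and where does the step end? Here the level is PBE0-D3(BJ)/def2-SVP//B3LYP-D3(BJ)/def2-SVP in the gas phase, energies are told in electronic energy and a barrier is measured from the reactant at its lowest located minimum, save where something else is named. The calculation gives a barrier of 13.3 kcal/mol at PBE0-D3(BJ)/def2-SVP//B3LYP-D3(BJ)/def2-SVP in the gas phase, in electronic energy, above the reactant at its lowest located minimum. For the whole step, the computed result is a reaction energy of -43.5 kcal/mol at PBE0-D3(BJ)/def2-SVP//B3LYP-D3(BJ)/def2-SVP in the gas phase, in electronic energy, between the reactant and the product, each at its lowest located minimum.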